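`C/[C:2](c1ccccc1Cl)=[S+:6]\[O-:3].FC(F)(F)[C:8]#[CH:7]>>C[C@:2]1(c2ccccc2Cl)[S:6][O:3][C:8](C(F)(F)F)=[CH:7]1`

`C/[C:2](C1OCCO1)=[S+:6]\[O-:3].FC(F)(F)[C:8]#[CH:7]>>C[C@@:2]1(C2OCCO2)[S:6][O:3][C:8](C(F)(F)F)=[CH:7]1`

The pair shown is made of two reactions of a single class: from left to right as drawn, a 1,3-dipolar cycloaddition of a sulfine (a thiocarbonyl oxide) to an alkyne each time.

One group separates the two drawings: the 2-chlorophenyl member has a 2-chlorophenyl ring on C2, and the 1,3-dioxolan-2-yl member has a 1,3-dioxolan-2-yl ring there, a five-membered ring with two oxygens, joined to C2 through the carbon between those oxygens. The left-hand side of each reaction is two separate molecules. One is the sulfine, with C2 double-bonded to S6, a positive charge on S6 and a negative charge on O3. The other is the alkyne, with a hydrogen on C7 and the trifluoromethyl group on C8. The right-hand side is one neutral molecule built around a new five-membered ring, which runs C2, S6, O3, C8, C7 and back to C2. Two bonds are new, C2-C7 and O3-C8. As drawn, no pair of bonded atoms comes apart: C2-S6 drops to a single bond, and C7-C8 drops to a double bond. The formal charges on S6 and O3 are gone. The changed group is attached directly to C2 on both sides. On the left-hand side, C2 is the carbon of the sulfine's carbon-sulfur double bond. On the right-hand side, C2 is the ring carbon that holds the new C2-C7 bond, so the group stands on an atom whose bonds change.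

One definition serves both members: right-hand side less left-hand side, taken between the separate, relaxed molecules of the two sides; a difference of 1.0 kcal/mol or less is too close to call; above that, the lower reaction energy is the more negative or less positive one; only the kind of energy changes; level and medium stay B3LYP-D3(BJ)/def2-SVP and the gas phase; neither kind of energy has structures of its own: structures and harmonic frequencies are those of B3LYP-D3(BJ)/def2-SVP; free energy is meant at 298.15 K, with each molecule as an ideal gas at 1 atm; where two molecules become one, the free motion of two is traded for vibration in one, and the entropy so lost puts the reaction energy in free energy above the electronic one.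

For the reaction energy in electronic energy the calculation returns -64.8 kcal/mol for the 2-chlorophenyl member and -68.2 kcal/mol for the 1,3-dioxolan-2-yl member; the two differ by 3.4 kcal/mol, with the 1,3-dioxolan-2-yl member the lower.

Taken in free energy, the reaction energy is -47.3 kcal/mol in the 2-chlorophenyl member's case and -51.0 kcal/mol in the 1,3-dioxolan-2-yl member's: the 1,3-dioxolan-2-yl member is lower in reaction energy by 3.7 kcal/mol.

Subtracting the 2-chlorophenyl member's reaction energy from the 1,3-dioxolan-2-yl member's gives the energy of a formal exchange: the 1,3-dioxolan-2-yl member's reaction forwards, the 2-chlorophenyl member's backwards.

On going from electronic energy to free energy the reaction energy of the 2-chlorophenyl member shifts by +17.5 kcal/mol, the one of the 1,3-dioxolan-2-yl member by +17.2 kcal/mol; with its sign, the difference is -3.4 kcal/mol before and -3.7 kcal/mol after the change, 0.3 kcal/mol apart.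

From 461 reactions of this class 566 pairs were formed and counted: a pair's difference changes by a median of 0.6 kcal/mol, against 17.2 kcal/mol for a reaction energy alone, both as sizes; in eight pairs out of ten the change is 1.0 kcal/mol or less; a lower member can be named in electronic energy in 435 pairs: in free energy the same member is lower in 403, the other in none, and the call is too close in 32; that count includes this pair.

In the case of one more pair from this class, the difference in free energy can be put equal to the one in electronic energy, a rule that is off by 1.0 kcal/mol or less eight times out of ten; in 403 of the 435 ranked pairs the lower member stays the same; one reaction energy alone shifts by 17.2 kcal/mol in the median, at least double the 0.6 kcal/mol of a difference; what is measured is the change of the kind of energy, not the error of the harmonic treatment.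

For this pair the rule is off by 0.3 kcal/mol, a miss within the 1.0 kcal/mol that covers eight pairs in ten; and the 1,3-dioxolan-2-yl member keeps the lower reaction energy from electronic energy to free energy.

How often such an estimate holds was counted on some computed cases of the class; for further cases it may hold less often.

The def2-SVP basis is too small for the bonds of oxidised sulfur. With the geometries unchanged, a better level, ωB97M-V/def2-TZVP, gives electronic reaction energies of -55.8 kcal/mol for the 2-chlorophenyl member and -56.9 kcal/mol for the 1,3-dioxolan-2-yl member.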